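I start with what is drawn. One partner is `[CH:3]#[N+:9][CH2-:4]`: three heavy atoms in a row, a terminal carbon C3 that bears one hydrogen, a nitrogen N9 with a formal positive charge, and a methylene carbon C4 with a formal negative charge. The other partner is `COC(=O)C1=CC(=O)[CH:6]=[CH:5]C1=O`: a six-membered ring with two ketone groups opposite each other and two ring double bonds. One of these double bonds carries a methyl ester group. The other one, C5-C6, carries only hydrogens. Each of its carbons sits next to a ketone carbon. The ketone next to C5 is the one whose other neighbour is the carbon that bears the ester.

Now the product, `COC(=O)C1=CC(=O)[C@@H:6]2[CH2:4][N:9]=[CH:3][C@@H:5]2C1=O`. I compare it with the partners atom by atom. C3 is now joined to C5. C4 is now joined to C6. So C3-C5 forms and C4-C6 forms, and a new five-membered ring is fused onto the six-membered one. C5-C6 drops to a single bond, and C3-N9 drops from a triple to a double bond. C5 and C6 each become stereocentres. The ester-bearing double bond is drawn unchanged.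

My questions are these. Where on the path does the transition state lie? How high is it? Which of the two new bonds has come further there? Does the path hold anything between the partners and the product?

I need conventions before I go on. For the bonds, bond orders are Wiberg bond orders in the IAO basis. For the energies, barriers are counted from the complex of the two partners; unless something else is named they are given in electronic energy, in the gas phase, at B3LYP-D3(BJ)/def2-SVP.

I walk from the reactant end. What I look at is the two gaps between the partners, C3 to C5 and C4 to C6, and the energy that goes with them. The computed path shows that at 25% of the stretch of the path in which the bonds change the electronic energy at B3LYP-D3(BJ)/def2-SVP in the gas phase is 3.2 kcal/mol above the complex of the two partners, with C3-C5 at 2.44 Å (bond order 0.18), C4-C6 at 2.64 Å (0.14).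

Next I look for the top. In the calculation, the transition state comes at 32% of the stretch of the path in which the bonds change. Then the position: judged by how far the bond changes have come, the transition state is early. Now the question of the two new bonds: at the transition state, C3-C5 and C4-C6 are about equally far along.

How high is the top? The climb comes out as a barrier in electronic energy above the complex of the two partners at B3LYP-D3(BJ)/def2-SVP in the gas phase that comes to 3.5 kcal/mol. A single-point energy on the same geometry gives a barrier in electronic energy above the complex of the two partners at ωB97M-V/def2-TZVP//B3LYP-D3(BJ)/def2-SVP in the gas phase that comes to 3.5 kcal/mol.

Beyond the top I ask where each new bond reaches its midpoint. For one, C3-C5 is half changed at 53% of the stretch of the path in which the bonds change. For the other, C4-C6 is half changed at 57% of that stretch.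

Is there a stop on the way? As for the form of the path, the path runs in one stage.

I go to the product end and look at the same two contacts, now ring bonds, and at the energy beside them: at 97% of the stretch of the path in which the bonds change the electronic energy at B3LYP-D3(BJ)/def2-SVP in the gas phase is 44.7 kcal/mol below the complex of the two partners, with C3-C5 at 1.59 Å (bond order 0.92), C4-C6 at 1.78 Å (0.86).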